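`C[c:6]1[n:9]o[c:4](N)[c:5]1C`

Which bonds have to be made and broken among C4, C5, C6 and N9 can be read from the drawn step, `C[c:6]1[n:9]o[c:4](N)[c:5]1C>>C[C:6]1=[C:5](C)[C@:4]2(N)O[N:9]12`. A carbon-nitrogen bond forms, an aromatic carbon-carbon bond becomes a double bond, an aromatic carbon-carbon bond becomes a single bond, an aromatic carbon-nitrogen bond becomes a single bond, an aromatic carbon-oxygen bond becomes a single bond and an aromatic nitrogen-oxygen bond becomes a single bond: this step and the other members of its class, steps that start from one molecule, taken from two public data sets and computed anew, share this pattern of bonds. Of a structure only the changing bonds, and which of them have an atom in common, decide on membership; 10 non-hydrogen atoms is the largest member's size.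

The reactant is an isoxazole: a five-membered ring of C4, C5, C6, N9 and one oxygen, in which that oxygen links N9 to C4. C4 carries an amino group, C5 a methyl group and C6 a second methyl group, while N9 bears no substituent. The bond to be made is C4-N9, drawn across the ring between two atoms that each stand next to the oxygen. None of the labelled bonds is broken outright: C4-C5 drops to a single bond, C6-C5 rises to a double bond and C6-N9 drops to a single bond. The product is a fused bicycle in which C4-N9 is the shared edge of a three-membered ring with the oxygen and a four-membered ring with C5 and C6. C4 is now a stereocentre bearing the amino group, the oxygen, N9 and C5, and N9 has three ring bonds, to C4, C6 and the oxygen.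

Gas phase, electronic energies, barriers from the minimum at the reactant end of the path; the geometries come from B3LYP-D3(BJ)/def2-SVP. Between M06-2X/def2-TZVP and ωB97M-V/def2-TZVP this step's barrier moves by -1.5 kcal/mol: from 77.7 kcal/mol to 76.2 kcal/mol. Over 33 steps of the class, computed alike, that change has a median of -1.3 kcal/mol; its middle eight tenths run from -1.9 kcal/mol to -1.1 kcal/mol: this step lies inside that span. For a next step of this class computed alike: add the class's median to the barrier at M06-2X/def2-TZVP and allow for 0.6 kcal/mol: in eight of ten or more of these steps the sum lay that near the barrier at ωB97M-V/def2-TZVP. With nothing added this step's barriers at M06-2X/def2-TZVP and at ωB97M-V/def2-TZVP lie 1.5 kcal/mol apart; the class's median added gives a sum of 76.4 kcal/mol, 0.2 kcal/mol away: within the allowance. This step is itself among the 33 steps counted.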